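`CC(C)[C:6](=O)[O:5]/[C:3](C)=[CH:2]\[C:4](C(F)(F)F)=[O:9]`

The bond to be made is O9-C6 and the bond to be broken is O5-C6, in the reaction `CC(C)[C:6](=O)[O:5]/[C:3](C)=[CH:2]\[C:4](C(F)(F)F)=[O:9]>>CC(C)[C:6](=O)[O:9]/[C:4](C(F)(F)F)=[CH:2]\[C:3](C)=[O:5]`. As drawn, from left to right, this step is a 1,5-shift of an acyl group between the two oxygens of an enol ester of a 1,3-dicarbonyl compound.

In the reactant the acyl group stands on O5. Its carbonyl carbon, C6, carries an isopropyl group and its own carbonyl oxygen, and O5 joins it to C3. C3 bears a methyl group and is double-bonded to C2. C2 carries one hydrogen and is joined by a single bond to C4. C4 bears a trifluoromethyl group and is the carbonyl carbon of a ketone, with O9 as its oxygen. As the reactant is drawn, O5 and C4 stand on the same side of the double bond between C3 and C2.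

The product holds the same atoms, joined differently. C6, still with its isopropyl group and its carbonyl oxygen, now stands on O9. O9 is attached to C4, which keeps its trifluoromethyl group and is double-bonded to C2. C3 keeps its methyl group and is now the carbonyl carbon of a ketone, with O5 as its oxygen. As the product is drawn, O9 and C3 stand on the same side of the double bond between C4 and C2.

Four other bonds change order between the drawn structures. C4-C2 rises to a double bond and C3-O5 rises to a double bond. O9-C4 drops to a single bond and C2-C3 drops to a single bond. The chain of O5, C3, C2, C4 and O9 has five atoms, and C6 is bonded to one end of it in the reactant and to the other end in the product. The methyl group, the trifluoromethyl group and the hydrogen on C2 all stay where they are. The oxygen that gives up the acyl group sits on the carbon bearing the methyl group, and the oxygen that receives it sits on the carbon bearing the trifluoromethyl group. The two ends of the step are therefore isomers and not one and the same compound.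

Counted from the minimum at the reactant end of the path, the energies are electronic, at B3LYP-D3(BJ)/def2-SVP in the gas phase; how far a bond has come is measured by the share made of its change in Wiberg bond order from end to end of the path. This step's barrier is 12.2 kcal/mol and its reaction energy 0.0 kcal/mol. The saddle point in numbers: O9-C6 1.81 Å (bond order 0.41) and O5-C6 1.82 Å (bond order 0.41). At the saddle point the two forming and breaking bonds have come 50% of their way on the mean; its class, 73 steps computed alike, has a median of 50%, with eight of ten from 49% to 51%: this step lies at that median. Cut in two at their median reaction energy, +0.3 kcal/mol, these steps stand so: the half with the lower reaction energies has its saddle points at a median of 50%, the other half at 51%: within a point of each other: in this class the two halves do not part; this step is of the half with the lower reaction energies. Beside two other classes computed alike, from the most downhill on, each with its median reaction energy and the median of how far the bonds have come at its saddle points: an intramolecular Diels-Alder reaction, 166 steps: -36.3 kcal/mol, 35%; a Wolff rearrangement, 90 steps: -23.2 kcal/mol, 40%; this step's class, 73 steps: +0.3 kcal/mol, 50%. Within one point of the median of this step's class: there lie eight of ten or more of its steps, and so much a next step of the class has to allow for. At the more reliable ωB97M-V/def2-TZVP the median reaction energy for the Wolff rearrangement would be about -33 kcal/mol in place of -23.2 kcal/mol.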